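`C[CH:6](C)[C:8]1([Se@@:4](C)=[O:9])CCC1`

You see two methyl groups and one hydrogen, H6, on C6. Next to it stands C8, a carbon of a four-membered ring, and C8 carries the selenium atom Se4. What sits on Se4? A methyl group and the oxygen O9, joined by a drawn double bond, with the configuration at Se4 drawn as well. The step as drawn is `C[CH:6](C)[C:8]1([Se@@:4](C)=[O:9])CCC1>>C[C:6](C)=[C:8]1CCC1.C[Se:4][OH:9]`. As drawn, from left to right, this step is a selenoxide syn elimination. You start from one molecule, this selenoxide, and you end with two. Which bonds change? The H6-C6 bond breaks, the H6-O9 bond forms, and the C8-Se4 bond breaks, all in the same step. What is new on the right? C6-C8 rises to a double bond, giving an alkene in which C6 bears its two methyl groups and C8 bears its two ring neighbours. The second product is a small selenium compound: Se4 bears its methyl group and a single bond to O9, and O9 now bears the former H6 as a hydroxyl group.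

On geometries from B3LYP-D3(BJ)/def2-SVP throughout: electronic energies in the gas phase, with barriers from the reactant at its lowest located minimum. The barrier of this step: 18.6 kcal/mol at B3LYP-D3(BJ)/def2-SVP; 20.8 kcal/mol at B3LYP-D3(BJ)/def2-TZVP; the move, +2.2 kcal/mol. In its class 151 steps are computed alike, median move +2.6 kcal/mol; eight of ten are found in the span from +1.6 kcal/mol to +3.2 kcal/mol: this step lies inside that span. The barrier at B3LYP-D3(BJ)/def2-TZVP of a next step computed alike is estimated by its barrier at B3LYP-D3(BJ)/def2-SVP with the class's median added, give or take 1.0 kcal/mol: eight of ten or more of the steps counted came within the allowance. Taken as it is, this step's barrier at B3LYP-D3(BJ)/def2-SVP misses the one at B3LYP-D3(BJ)/def2-TZVP by 2.2 kcal/mol; with the median added the sum reads 21.2 kcal/mol and misses by 0.4 kcal/mol: within the allowance. This step does not belong to the 151 steps counted.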